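Start with what you can read off the drawing, `[O:1]=[CH2:8].C=N[CH:6]([NH2:7])[CH2:9]C>>[H]/[N:7]=[CH:6]/N=C.C[CH2:9][CH2:8][OH:1]`: on the left stands formaldehyde, whose carbon C8 bears two hydrogens and a double bond to O1, beside an open-chain amine, whose carbon C6 bears one hydrogen, the amino group of N7, the ethyl group attached through C9, and a nitrogen that carries a methylene end by a double bond. In this step, as in every member of its class, a carbon-carbon bond forms, a hydrogen-oxygen bond forms, a carbon-carbon bond breaks, a hydrogen-nitrogen bond breaks, a carbon-nitrogen single bond becomes a double bond and a carbon-oxygen double bond becomes a single bond; the members are steps that start from two molecules, all from a public data set and recomputed here. Membership goes by the changing bonds and by which of them share an atom, not by what else the molecules bear; the largest member has 10 non-hydrogen atoms. What happens at C6? The C9-C6 bond breaks, and the ethyl group leaves that carbon. Where does the ethyl group go? C8-C9 forms, joining it to the carbonyl carbon, and C8-O1 drops to a single bond. And what about H7? It is one of the two hydrogens on N7: the H7-N7 bond breaks and O1-H7 forms, while C6-N7 rises to a double bond. At the saddle point the six atoms O1, C8, C9, C6, N7 and H7 form a ring. What is new at the end? You have the propanol `C[CH2:9][CH2:8][OH:1]`, with its hydroxyl group on C8, and `[H]/[N:7]=[CH:6]/N=C`, an imine at C6 with one hydrogen on N7. Barriers from the separated molecules, in electronic energy, in the gas phase, on geometries optimised at B3LYP-D3(BJ)/def2-SVP. Between M06-2X/def2-TZVP and ωB97M-V/def2-TZVP this step's barrier moves by +1.4 kcal/mol: from 70.4 kcal/mol to 71.8 kcal/mol. Its class, 98 steps computed alike, has a median of +1.6 kcal/mol for that change, with eight of ten from +0.6 kcal/mol to +2.7 kcal/mol: this step lies inside that span. Take the barrier at M06-2X/def2-TZVP of a next step computed alike and add the median of its class; the barrier at ωB97M-V/def2-TZVP should lie within 1.1 kcal/mol of that: eight of ten or more of the counted steps lay inside. With nothing added this step's barriers at M06-2X/def2-TZVP and at ωB97M-V/def2-TZVP lie 1.4 kcal/mol apart; once the median is added the distance is 0.2 kcal/mol (the sum: 72.0 kcal/mol): within the allowance. This step is one of the 98 steps counted.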